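`O=[CH:9][NH:4][CH2:12][OH:2]>>[NH:4]=[CH2:12].O=[CH:9][OH:2]` is the first reaction and `C[C:3](=[CH2:8])[CH2:10][N:7](C=O)[CH3:5]>>O=C[N:7]=[CH2:5].C[C:3]([CH3:8])=[CH2:10]` is the second. Both substrates are formamides, and in both a fragment with a new carbon-nitrogen double bond appears on the product side.

The substrate of the first reaction, `O=[CH:9][NH:4][CH2:12][OH:2]`, is a formamide with a hydroxymethyl group on nitrogen. The formyl carbon C9 carries a doubly bonded oxygen and one hydrogen and is attached to N4. N4 holds one hydrogen of its own and is joined to the methylene carbon C12, which in turn bears the hydroxyl oxygen O2. The chain C9, N4, C12, O2 places the hydroxyl oxygen three bonds away from the formyl carbon. For the products to appear, O2 must leave C12 and attach itself to C9, while N4 lets go of C9 and keeps C12. In labels, C9-O2 forms, N4-C9 breaks, C12-O2 breaks, and C12-N4 rises to a double bond. One bond forms and two break. The reacting atoms C9, N4, C12 and O2 form a ring of four at the transition state, within which the hydroxyl group changes places from the methylene carbon to the formyl carbon. Every hydrogen keeps its partner: the hydroxyl hydrogen stays on O2, the hydrogen on N4 stays on N4, and those on C9 and C12 stay where they are. The products are `[NH:4]=[CH2:12]`, the imine of formaldehyde, and `O=[CH:9][OH:2]`, formic acid, whose hydroxyl group is the one that C12 gave up. New at the end are the acid's carbon-oxygen single bond and the imine's double bond; gone is the amide linkage. Each barrier is counted from the minimum at the reactant end of the path; all stand at ωB97M-V/def2-TZVP on geometries from B3LYP-D3(BJ)/def2-SVP in the gas phase. A frequency calculation at B3LYP-D3(BJ)/def2-SVP gives the zero-point and thermal terms; the temperature is 298.15 K. From electronic energy to free energy, the first reaction's barrier in kcal/mol reads 65.3 (electronic energy), 63.0 (zero-point energy added), 62.7 (enthalpy), 63.7 (free energy, harmonic, 1 atm), 63.6 (free energy, low modes after Grimme, 1 M).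

The substrate of the second reaction, `C[C:3](=[CH2:8])[CH2:10][N:7](C=O)[CH3:5]`, is a formamide with three carbon substituents on N7: the formyl group, the methyl carbon C5 and the allylic methylene carbon C10. C10 is bonded to C3, which carries a methyl group and a double bond to the terminal methylene carbon C8. H5 is one of the three hydrogens on C5. Going round from H5 through C5, N7, C10 and C3 to C8 gives six atoms, and these form the ring of six at the transition state. C8-H5 forms, H5-C5 breaks and C10-N7 breaks. Along the rest of the ring the bonds shift by one place: C5-N7 rises to a double bond, C3-C10 rises to a double bond, and C8-C3 drops to a single bond. Again one bond forms and two break. The formyl group remains on N7 on both sides of the arrow. The products are `O=C[N:7]=[CH2:5]`, an imine that still carries the formyl group on nitrogen, and `C[C:3]([CH3:8])=[CH2:10]`, isobutene, in which C8 has become a methyl carbon and C10 a terminal methylene carbon. For the second reaction, in kcal/mol: 63.5 in electronic energy, 59.3 with zero-point energy, 59.0 as an enthalpy, 60.0 as a free energy (harmonic, 1 atm), 59.8 as a free energy (low modes after Grimme, 1 M). Moving the standard state from 1 atm to 1 M leaves both free-energy barriers as they are: in each reaction one species goes in and one saddle point comes out. The low modes' treatment after Grimme moves the first reaction's barrier by about -0.2 and the second's by about -0.3 kcal/mol in the last step, apart from the standard state.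

Side by side, the drawings have several things in common. Both substrates give up a bond at the amide nitrogen, and both turn a carbon-nitrogen single bond into a double bond. In both, the count is one bond formed and two broken. They part in much else. In the first reaction the bond given up at nitrogen is the one to the formyl carbon, and the formyl group departs with the hydroxyl oxygen in formic acid; in the second it is the one to the allylic carbon, and the formyl group remains on the imine. The ring of reacting atoms has four members in the first reaction and six in the second. The migrating group is a hydroxyl group bound through oxygen in the first reaction and a single hydrogen atom in the second. The second substrate holds a carbon-carbon double bond that moves by one position, and the first holds none. Read off the drawings, one or more of the bonds that form or break in the second reaction end at a hydrogen atom, in the first reaction none does; both start from one molecule and end as more than one. For the four-atom exchange and the six-atom hydrogen shift the calculation finds that the first reaction's barrier is the higher in both: by 1.8 kcal/mol in electronic energy and by 3.8 kcal/mol in free energy (low modes after Grimme, 1 M), a gap wider by 2.0 kcal/mol. Among exchanges of heavy atoms around a ring of four, the first reaction's zero-point step, -2.3 kcal/mol, lies between the first and the last tenth of the 2,894 reactions from one molecule with no hydrogen among the atoms whose bonds form or break, whose changing bonds close a ring of four: median -1.9, first and last tenth -3.3 and -0.8 kcal/mol. H5 travels from carbon C5 to carbon C8; -4.2 kcal/mol is the second reaction's zero-point step; the 830 reactions from one molecule, where a hydrogen goes from carbon to carbon, have a median of -3.7, with the first tenth at -5.2 and the last at -2.7 kcal/mol: it lies between the two tenths. For the two fragmentations side by side, zero-point energy shifts the second reaction's barrier by -4.2 and the first reaction's by -2.3 kcal/mol; 1.9 kcal/mol lies between the two steps, and the lower one is the second reaction's. Counting the bonds to hydrogen off the drawings gives five in the hydroxymethyl amide and eleven in the methallyl amide; in the computed spectra the first reaction has five modes above 2,500 cm-1 in the reactant and five at the saddle point; the second has eleven and ten; in both the first count equals the number of bonds to hydrogen atoms. The bond H5-C5 is the bond to hydrogen that breaks, and of the two zero-point steps the modes above 2,500 cm-1 give +0.3 in the first reaction and -4.0 kcal/mol in the second, 4.3 kcal/mol apart, the lower in the second reaction; all other modes together give -2.6 in the first and -0.2 kcal/mol in the second. In the calculation, as in 78 of 100 pairs of this kind, the reaction with a hydrogen among the atoms whose bonds form or break has the lower zero-point step. In the second reaction the bond to hydrogen that is being broken has lost its stiff stretch at the saddle point: that motion has become the way over the barrier; half a quantum of a stretch near 3,000 cm-1, some 4 kcal/mol, is no longer there to be paid.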